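What has to be known before any energy? The drawing comes first: `CNC(=O)/[C:9](=[CH:7]\COC[CH:8]=[CH2:3])[CH:1]=[CH2:4]>>CNC(=O)[C:9]1=[CH:1][CH2:4][CH2:3][C@@H:8]2COC[C@H:7]21`. The methyl amide group sits on C9. C7 and C8 are tied to each other through a chain of methylene, oxygen and methylene. C3 and C4 are bare methylene ends. As drawn, from left to right, this step is an intramolecular Diels-Alder reaction. C7-C8 forms and C4-C3 forms. C9-C1 rises to a double bond. C7-C9 drops to a single bond, C1-C4 drops to a single bond, and C8-C3 drops to a single bond. The product holds a six-membered ring fused to a five-membered ring with one oxygen.

What would one expect from these structures alone? The forecaster judged the terminal alkene to be plain and unactivated. It reasoned that the amide group would be the wrong partner to polarize this pairing strongly. It expected a barrier like that of an unactivated cycloaddition. It also expected the tether to lower that barrier somewhat because the tether would preorganize the two ends. For the energy of the whole step, the forecaster reasoned that two new sigma bonds in place of two pi bonds would make the step downhill. It expected the fused ether ring and some lost conjugation of the amide to take back part of that gain, but it was mistaken about the amide, which stays conjugated in the product, with the C9-C1 double bond.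

How high, then, is the barrier, and in which energy? The setting, unless another is named: electronic energy, ωB97M-V/def2-TZVP//B3LYP-D3(BJ)/def2-SVP, the gas phase, with a barrier measured from the reactant at its lowest located minimum. The calculation finds a barrier that comes to 24.7 kcal/mol above the reactant at its lowest located minimum, in electronic energy at ωB97M-V/def2-TZVP//B3LYP-D3(BJ)/def2-SVP in the gas phase. The blind forecast of 28.0 kcal/mol for the barrier in electronic energy above the reactant at its lowest located minimum at ωB97M-V/def2-TZVP//B3LYP-D3(BJ)/def2-SVP in the gas phase lies 3.3 kcal/mol over the calculated value.

Is that bare electronic number the whole answer? Zero-point energy is the vibrational energy that a molecule keeps even in its lowest state. With it included, the saddle point stands at a barrier that comes to 24.9 kcal/mol above the reactant at its lowest located minimum, in electronic energy with zero-point energy at ωB97M-V/def2-TZVP//B3LYP-D3(BJ)/def2-SVP in the gas phase. Enthalpy comes next, with a barrier that comes to 23.9 kcal/mol above the reactant at its lowest located minimum, in enthalpy at ωB97M-V/def2-TZVP//B3LYP-D3(BJ)/def2-SVP in the gas phase. Free energy brings a barrier that comes to 26.4 kcal/mol above the reactant at its lowest located minimum, in free energy (harmonic, 1 atm) at ωB97M-V/def2-TZVP//B3LYP-D3(BJ)/def2-SVP in the gas phase. What of the low modes? Their treatment gives a barrier that comes to 26.0 kcal/mol above the reactant at its lowest located minimum, in free energy (low modes after Grimme, 1 atm) at ωB97M-V/def2-TZVP//B3LYP-D3(BJ)/def2-SVP in the gas phase. For the standard state, the same treatment gives a barrier that comes to 26.0 kcal/mol above the reactant at its lowest located minimum, in free energy (low modes after Grimme, 1 M) at ωB97M-V/def2-TZVP//B3LYP-D3(BJ)/def2-SVP in the gas phase.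

Does the answer depend on the method? On the geometries optimised at B3LYP-D3(BJ)/def2-SVP, the saddle point's and those of the minima on both sides, the barrier in electronic energy above the reactant at its lowest located minimum in the gas phase comes to 21.0 kcal/mol at B3LYP-D3(BJ)/def2-SVP, 23.6 kcal/mol at M06-2X/6-311+G(d,p), 24.0 kcal/mol at M06-2X/def2-TZVP, 18.0 kcal/mol at PBE0-D3(BJ)/def2-SVP and 24.7 kcal/mol at ωB97M-V/def2-TZVP. One method can also be held against the one that made the geometries. With B3LYP-D3(BJ)/def2-SVP as the reference, M06-2X/def2-TZVP//B3LYP-D3(BJ)/def2-SVP gives a barrier, counted from the reactant at its lowest located minimum, that is 3.0 kcal/mol higher, in electronic energy in the gas phase.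

What does a surrounding medium do? The barrier, counted from the reactant at its lowest located minimum, moves by 0.7 kcal/mol on the way from the gas phase into the SMD (solvation model based on density) continuum model of acetonitrile, at B3LYP-D3(BJ)/def2-SVP, in electronic energy: the two values count as about the same. The barrier, counted from the reactant at its lowest located minimum, moves by 0.3 kcal/mol on the way from the gas phase into the SMD (solvation model based on density) continuum model of toluene, at B3LYP-D3(BJ)/def2-SVP, in electronic energy: the two values count as about the same.

Where does the step lead? The path has a reaction energy that comes to -43.7 kcal/mol between the minima at the two ends of the path, in electronic energy at ωB97M-V/def2-TZVP//B3LYP-D3(BJ)/def2-SVP in the gas phase. The step carries a reaction energy that comes to -39.8 kcal/mol between the reactant and the product, each at its lowest located minimum, in electronic energy at ωB97M-V/def2-TZVP//B3LYP-D3(BJ)/def2-SVP in the gas phase. The blind forecast of -36.0 kcal/mol for the reaction energy in electronic energy between the reactant and the product, each at its lowest located minimum at ωB97M-V/def2-TZVP//B3LYP-D3(BJ)/def2-SVP in the gas phase lies 3.8 kcal/mol over the calculated value.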